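`FC(F)(F)[C:6]#[N+:3][O-:8].CO[C:7]1=[CH:2]CCC1=O>>CO[C@:7]12C(=O)CC[C@H:2]1[O:8][N:3]=[C:6]2C(F)(F)F`

`FC(F)(F)[C:6]#[N+:3][O-:8].C[C:7]1=[CH:2]CCC1=O>>C[C@@:7]12C(=O)CC[C@@H:2]1[O:8][N:3]=[C:6]2C(F)(F)F`

The pair shown is made of two reactions of a single class: from left to right as drawn, a 1,3-dipolar cycloaddition of a nitrile oxide to an alkene each time.

Both reactions share one left-hand partner, the nitrile oxide `[O-:8][N+:3]#[C:6]C(F)(F)F`, a chain of C6, N3 and O8 with a trifluoromethyl group on C6, a positive formal charge on N3 and a negative one on O8. The second partner on the left is `CO[C:7]1=[CH:2]CCC1=O` in the methoxy member and `C[C:7]1=[CH:2]CCC1=O` in the methyl member: each is a ring of five carbon atoms with a ketone group, and its ring double bond joins C7 to C2, with C7 bonded directly to the carbonyl carbon. The right-hand side of each reaction is one bicyclic molecule, `CO[C@:7]12C(=O)CC[C@H:2]1[O:8][N:3]=[C:6]2C(F)(F)F` for the methoxy member and `C[C@@:7]12C(=O)CC[C@@H:2]1[O:8][N:3]=[C:6]2C(F)(F)F` for the methyl member. Two bonds form in both reactions, C6-C7 and O8-C2. They close a new ring of five atoms, C7, C2, O8, N3 and C6, which shares the C7-C2 edge with the carbon ring. No drawn bond is gone outright. C7-C2 drops to a single bond, and C6-N3, drawn triple on the left, is drawn double on the right, where N3 and O8 carry no formal charges. The one group changed from one member to the other is the substituent on C7: a methoxy group, bonded through its oxygen, in the methoxy member, and a methyl group in the methyl member. On each side it stands directly on an atom whose bonds change: on the left C7 is a doubly bonded ring carbon, and on the right it is a saturated ring-fusion carbon bonded to C6, C2, the carbonyl carbon and the group itself.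

The same structures, those optimised in the gas phase, are used in both media; either member's reaction energy is a difference between the separate, relaxed molecules of the two sides: right-hand side less left-hand side; which member has the lower, that is the more negative, reaction energy is said only for differences above 1.0 kcal/mol; the level B3LYP-D3(BJ)/def2-SVP and electronic energy are common to the four reaction energies. Taken in the gas phase, the reaction energy is -38.0 kcal/mol in the methoxy member's case and -43.6 kcal/mol in the methyl member's; the methyl member's reaction energy is the lower of the two, by 5.6 kcal/mol. The methoxy member has a reaction energy of -37.0 kcal/mol in a conductor-like polarizable continuum model of toluene, the methyl member one of -44.0 kcal/mol; the two differ by 7.0 kcal/mol, with the methyl member the lower. The difference, the methyl member's reaction energy less the methoxy member's, is itself a reaction energy: that of a formal exchange, the methyl member's reaction run forwards and the methoxy member's run backwards. The methoxy member's reaction energy shifts by +1.0 kcal/mol between the gas phase and the conductor-like model of toluene; the methyl member's shifts by -0.4 kcal/mol; the difference reads -5.6 kcal/mol in the gas phase and -7.0 kcal/mol in the conductor-like model of toluene and so changes by 1.4 kcal/mol. For 865 pairs from 961 reactions of the class, 0.3 kcal/mol is the median size of a difference's change, 0.4 kcal/mol that of a reaction energy's shift; in eight pairs out of ten the change is 0.7 kcal/mol or less; a lower member is named in the gas phase in 624 pairs; in the conductor-like model of toluene that member stays lower in 589, gives way in none, and the call is too close in 35; that count includes this pair. In the case of one more pair from this class, the difference in the gas phase is kept as the estimate in the conductor-like model of toluene, with 0.7 kcal/mol either way covering eight cases out of ten; the lower member stays the lower in 589 of 624 pairs that can be ranked; one reaction energy alone shifts by 0.4 kcal/mol in the median, more than the 0.3 kcal/mol of a difference but short of double; agreement between the two settings is counted; the accuracy of the continuum model is a separate matter. The rule, applied to this pair, misses by 1.4 kcal/mol, outside the 0.7 kcal/mol allowed; in the gas phase as in the conductor-like model of toluene, the lower reaction energy belongs to the methyl member.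

How often such an estimate holds was counted on some computed cases of the class; for further cases it may hold less often.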